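`C=C/[CH:8]=[C:2](Br)\[CH:4]=[CH:7]/[CH3:5]`

C5 is a methyl carbon on C7, and it carries H5. At the far end of the chain, C8 carries a vinyl group, and its neighbour C2 carries the bromine. The step as drawn is `C=C/[CH:8]=[C:2](Br)\[CH:4]=[CH:7]/[CH3:5]>>C=C[CH2:8]/[C:2](Br)=[CH:4]\[CH:7]=[CH2:5]`.

As drawn, from left to right, this step is a [1,5]-sigmatropic hydrogen shift.

Which bonds change? The H5-C5 bond breaks and the H5-C8 bond forms. C5-C7 and C4-C2 rise to double bonds, and C7-C4 and C2-C8 drop to single bonds.

What should this cost, judged from the structures alone? The forecaster reasoned that the hydrogen must be partly bonded to two carbons at the top of the climb. It reasoned that the chain must bend into a ring-like arrangement and that its double bonds must partly break. The forecaster expected only a small effect from the bromine on C2. It thought the vinyl group should make C8 a better terminus for the incoming hydrogen. It reasoned that the relaxed reactant would also pay for reaching a coiled conformation.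

And the end of the step? The forecaster reasoned that the reactant is a conjugated triene and that the product would keep only a conjugated diene from C2 through C5. It expected the step to cost energy, since the vinyl group on C8 would be isolated and an internal double bond would give way to a terminal one.

How high is the barrier? Unless something else is named, an energy here is an electronic energy at ωB97M-V/def2-TZVP on geometries from B3LYP-D3(BJ)/def2-SVP in the gas phase and a barrier is counted from the reactant at its lowest located minimum. On that convention the calculation gives a 41.9 kcal/mol barrier at ωB97M-V/def2-TZVP//B3LYP-D3(BJ)/def2-SVP in the gas phase, in electronic energy, above the reactant at its lowest located minimum. The blind forecast of 36.0 kcal/mol for the barrier in electronic energy above the reactant at its lowest located minimum at ωB97M-V/def2-TZVP//B3LYP-D3(BJ)/def2-SVP in the gas phase was 5.9 kcal/mol too low.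

From where is that climb counted? The path also has a starting point of its own. From there the saddle point stands at a 37.6 kcal/mol barrier at ωB97M-V/def2-TZVP//B3LYP-D3(BJ)/def2-SVP in the gas phase, in electronic energy, above the minimum at the reactant end of the path.

What does the level of theory do? With the geometries kept, the barrier in electronic energy above the reactant at its lowest located minimum in the gas phase, always with the saddle point and the minima on both sides as optimised at B3LYP-D3(BJ)/def2-SVP, comes to 38.5 kcal/mol at B3LYP-D3(BJ)/def2-SVP, 41.7 kcal/mol at B3LYP/6-31G(d), 36.7 kcal/mol at PBE0-D3(BJ)/def2-SVP, 37.7 kcal/mol at PBE0-D3(BJ)/def2-TZVP and 41.9 kcal/mol at ωB97M-V/def2-TZVP. Set against the geometry's own level, from B3LYP-D3(BJ)/def2-SVP to B3LYP/6-31G(d)//B3LYP-D3(BJ)/def2-SVP the barrier, counted from the reactant at its lowest located minimum, rises by 3.2 kcal/mol; both barriers are in electronic energy in the gas phase. The second comparison runs the other way: from B3LYP-D3(BJ)/def2-SVP to PBE0-D3(BJ)/def2-SVP//B3LYP-D3(BJ)/def2-SVP the barrier, counted from the reactant at its lowest located minimum, falls by 1.8 kcal/mol; both barriers are in electronic energy in the gas phase. The third completes the set: from B3LYP-D3(BJ)/def2-SVP to PBE0-D3(BJ)/def2-TZVP//B3LYP-D3(BJ)/def2-SVP the barrier, counted from the reactant at its lowest located minimum, moves by 0.8 kcal/mol: the two values count as about the same; both barriers are in electronic energy in the gas phase.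

Where does the step lead? It ends with a reaction energy of 3.7 kcal/mol at ωB97M-V/def2-TZVP//B3LYP-D3(BJ)/def2-SVP in the gas phase, in electronic energy, between the reactant and the product, each at its lowest located minimum. The blind forecast of 6.0 kcal/mol for the reaction energy in electronic energy between the reactant and the product, each at its lowest located minimum at ωB97M-V/def2-TZVP//B3LYP-D3(BJ)/def2-SVP in the gas phase was 2.3 kcal/mol too high. The path itself has a reaction energy of 1.0 kcal/mol at ωB97M-V/def2-TZVP//B3LYP-D3(BJ)/def2-SVP in the gas phase, in electronic energy, between the minima at the two ends of the path. The geometry's own level has a reaction energy of 3.1 kcal/mol at B3LYP-D3(BJ)/def2-SVP in the gas phase, in electronic energy, between the minima at the two ends of the path.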